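`COc1ccc(-[c:8]2[n:2][s:4][c:6](=O)[o:9]2)cc1>>COc1ccc([C:8]#[N+:2][S-:4])cc1.O=[C:6]=[O:9]`

`C[c:8]1[n:2][s:4][c:6](=O)[o:9]1>>C[C:8]#[N+:2][S-:4].O=[C:6]=[O:9]`

The pair shown is made of two reactions of a single class: each time, from left to right as drawn, a loss of carbon dioxide from a 1,3,4-oxathiazol-2-one to a nitrile sulfide.

The single change between the two structures is the group bonded to C8: a 4-methoxyphenyl group in the 4-methoxyphenyl member, a methyl group in the methyl member. The left-hand side of each reaction is one molecule, a five-membered ring with an exocyclic carbonyl oxygen. Its ring runs from C8 through N2, S4, C6 and O9 back to C8, and the carbonyl oxygen stands on C6. The right-hand side of each reaction is two molecules: an open chain in the order C8, N2, S4, and carbon dioxide, built from C6, O9 and the carbonyl oxygen. In both members, C8-O9 breaks and S4-C6 breaks. The right-hand side has no new connection between atoms. There, C8-N2 is a triple bond and C6-O9 a double bond, with a formal positive charge on N2 and a formal negative charge on S4. C8 is itself an atom whose bonds change: on the left-hand side it binds the varied group, N2 and O9, on the right-hand side the varied group and N2.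

Lower means more negative or less positive, and a lower member is named only where the two differ by more than 1.0 kcal/mol; neither the level nor the medium changes: each number is a reaction energy at B3LYP-D3(BJ)/def2-SVP in the gas phase; structures are not part of the comparison: reactants and products are those of B3LYP-D3(BJ)/def2-SVP, and so are the harmonic frequencies; a reaction energy is, for both members, the difference between the separate, relaxed molecules of the two sides, left-hand side subtracted from right-hand side; each free energy is that of ideal gases at 1 atm and 298.15 K; where one molecule becomes two, vibration is traded for the free motion of a further molecule, and the entropy so gained puts the reaction energy in free energy below the electronic one.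

The 4-methoxyphenyl member has a reaction energy of 14.8 kcal/mol in electronic energy, the methyl member one of 15.0 kcal/mol: a difference of 0.2 kcal/mol, too close to call.

Taken in free energy, the reaction energy is 0.7 kcal/mol in the 4-methoxyphenyl member's case and 1.8 kcal/mol in the methyl member's; the difference comes to 1.1 kcal/mol, and the lower value belongs to the 4-methoxyphenyl member.

Run the methyl member's reaction forwards and the 4-methoxyphenyl member's backwards, on paper: the energy of that exchange is the methyl member's reaction energy less the 4-methoxyphenyl member's.

From electronic energy to free energy, -14.1 kcal/mol is the shift of the 4-methoxyphenyl member's reaction energy and -13.2 kcal/mol that of the methyl member's; with its sign, the difference is +0.2 kcal/mol before and +1.1 kcal/mol after the change, 0.9 kcal/mol apart.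

Within the class (189 counted pairs from 157 reactions), the median shift of a reaction energy is 14.0 kcal/mol in size, the median change of a difference 0.2 kcal/mol; eight in ten differences change by 0.5 kcal/mol or less; a lower member can be named in electronic energy in 50 pairs: in free energy the same member is lower in 43, the other in none, and the call is too close in 7; the pairs counted for the class include this pair.

Given a further pair from this class, the difference in electronic energy serves as the estimate in free energy, to within 0.5 kcal/mol eight times out of ten; the ranking is kept in 43 of 50 ranked pairs; for a single reaction energy the median shift is 14.0 kcal/mol: at least twice a difference's 0.2 kcal/mol; whether the harmonic treatment is right in itself, these counts do not say.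

This pair: a change of 0.9 kcal/mol in the difference, outside the 0.5 kcal/mol that covers eight pairs in ten; and a ranking is possible in free energy (the 4-methoxyphenyl member lower) but not in electronic energy.

How often such an estimate holds was counted on some computed cases of the class; for further cases it may hold less often.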